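Here is the step as drawn: `c1(Cl)ccc(cc1)-c1c([n+]([O-:4])c2ccccc2[n+]1[O-])C([O-])=O.C=C[CH2:1][Br:3]>>c1c(ccc(-c2[n+](c3ccccc3[n+]([O:4][CH2:1]C=C)c2C([O-])=O)[O-])c1)Cl.[Br-:3]`. Look at the substrate first. O4 is drawn with a minus sign and sits on a ring nitrogen drawn with a plus. The ring carbon beside that nitrogen carries a carboxylate group, and the next ring carbon carries a chlorophenyl group. Beyond that carbon stands a second ring nitrogen with its own oxygen, drawn with the same pair of signs. Both nitrogens belong to a six-membered ring fused to a benzene ring. In the allyl bromide, C1 is a methylene carbon holding Br3 on one side and the carbon-carbon double bond on the other. Two bonds change: O4-C1 forms and C1-Br3 breaks. In the products, bromide stands as a separate ion and O4 carries the allyl group.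

The drawing shows an SN2 attack on an alkyl halide by an anion.

What do I want from the calculation? How long are these two bonds at the saddle point, how much bonding is left on each side, which partner gives up electrons, and how large is the barrier? For comparison, the reactant side has a C1-Br3 separation of 1.99 Å at the start of the path, and the product side has O4-C1 of length 1.48 Å in the path's last minimum. Now the saddle point, which has 1.89 Å for O4-C1 and 2.69 Å for C1-Br3 at the saddle. For how much bonding each side holds, I turn to bond orders. Here, Wiberg bond orders and charges were taken from GFN2-xTB. The two bonds carry O4-C1 with a bond order of 0.46 in the transition structure and C1-Br3 with a bond order of 0.29.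

Which partner gives electrons? In the calculation, the substrate has given up charge at the saddle point, and the allyl bromide has taken up charge at the saddle point.

That leaves the number any bench chemist asks for: how high is the barrier? A note on terms comes first: gas-phase electronic energy is meant, measured from the complex of both partners, unless said otherwise. OrbMol v2 (a neural network potential) gave the energies and structures. This step carries a barrier of 21.9 kcal/mol. One starting conformer lies behind the barrier. The potential stands in for ωB97M-V with def2-TZVPD.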